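`CC(C)[C@@H:7]([CH:3]=[CH2:1])[O:9][C:8](C)=[CH2:5]>>CC(C)/[CH:7]=[CH:3]\[CH2:1][CH2:5][C:8](C)=[O:9]`

As drawn, the reactant is an ether whose oxygen joins an isopropenyl group to a carbon that also carries a vinyl group and an isopropyl group. The product is an open-chain methyl ketone with an alkene bearing the isopropyl group. C5-C1 forms and O9-C7 breaks, and the reacting atoms make a ring of six at the transition state, a boat.

Reactant end of the path, transition state, product end: in that order, the Wiberg orders (IAO basis, at B3LYP-D3(BJ)/def2-SVP) of the bonds that change: C5-C1 0.00, 0.29, 0.99; O9-C7 0.92, 0.38, 0.00; C8-O9 1.06, 1.38, 1.87; C7-C3 1.01, 1.36, 1.93; C5-C8 1.81, 1.49, 0.98; C3-C1 1.97, 1.56, 1.02.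

O9-C7 is the link from the ether oxygen to the carbon that holds the isopropyl group, and C5-C1 joins the two methylene ends of the drawing. In the calculation, at the transition state O9-C7, which breaks, has gone through 59% of its change in bond order, the most among the bonds that form or break, and C5-C1, which forms, through 29%, the least.

The synchronicity at the transition state is 0.66: it is counted only over the bonds that form or break (C5-C1 and O9-C7), not over those that only change their order, and 1 would mean that all of them have gone through the same share of their change in bond order.

The IAO charges on the labelled atoms, at B3LYP-D3(BJ)/def2-SVP, in e, again at the reactant end of the path, the transition state and the product end: C5 -0.41, -0.34, -0.28; C8 0.22, 0.29, 0.39; O9 -0.35, -0.46, -0.40; C7 0.09, 0.03, -0.12; C3 -0.13, -0.18, -0.16; C1 -0.29, -0.22, -0.24.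

O9 is the ether oxygen of the reactant and the carbonyl oxygen of the product, bound throughout to C8, the carbon with the methyl group. By the computed charges, the largest shift toward negative charge among the labelled atoms on the way to the transition state is O9's: 0.11 e.

About half of the shift in charge on the labelled atoms is done by the transition state.

Two of the changing bonds end at O9, one on the side of the isopropyl-bearing carbon, the other on the side of the methyl-bearing carbon. The Wiberg orders of an atom's own changing bonds, summed at the reactant end of the path, then at the transition state, then at the product end: O9 (O9-C7 and C8-O9): 1.98, 1.76, 1.87, with its lowest value at the transition state.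

For the passage through the six-atom ring that exchanges O9-C7 for C5-C1, the calculation finds a barrier in electronic energy above the reactant at its lowest located minimum at ωB97M-V/def2-TZVP//B3LYP-D3(BJ)/def2-SVP in the gas phase that comes to 35.6 kcal/mol.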